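The step `N#C[C:6]1(C#N)[CH2:3][N:1]1c1ccc(-c2ccccc2)cc1>>N#C[C-:6](C#N)[N+:1](c1ccc(-c2ccccc2)cc1)=[CH2:3]` turns on two bonds, both at the methylene carbon C3: C6-C3 breaks, and N1-C3 rises to a double bond. No bond forms between atoms that start apart, so the change is a reorganisation within one molecule. In the reactant, N1, C3 and C6 make up a three-membered ring. N1 bears an aryl group, a phenyl ring carrying a second phenyl ring para to the nitrogen. C3 is a ring methylene with its two hydrogens. C6 carries two cyano groups and no hydrogen. As drawn, the reactant has no formal charge on any atom.

Cutting C6-C3 opens the ring and leaves a chain of three atoms, C3, N1 and C6, with the nitrogen in the middle. The remaining ring bond, from the nitrogen to the dicyano carbon, is drawn single in both structures. In the product, N1 has four bonds to three neighbours and bears a formal positive charge. C3 is then a terminal methylene, doubly bonded to N1. C6 has three neighbours, the two cyano carbons and N1, and bears a formal negative charge. The two formal charges cancel, so the product is neutral overall, like the reactant, with its charges drawn on adjacent atoms. That arrangement, a carbon, a positive nitrogen and a negative carbon in a row, is an azomethine ylide. The cyano groups and the aryl group stay as they are, and none of their bonds is among those that change.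

How high is the saddle point between the closed ring and the open chain?

No structure was relaxed in a solvent: each number there rests on single points at the gas-phase geometries and is set against the gas phase; energies are electronic, at B3LYP-D3(BJ)/def2-SVP, the barrier counted from the minimum at the reactant end of the path; 0.5 kcal/mol or less counts as about the same. The calculation finds for this ring opening a barrier of 24.1 kcal/mol in the gas phase. As drawn, C6 keeps both of its cyano groups on either side of the step. The conductor-like model lowers the barrier by 1.9 kcal/mol in acetonitrile and lowers it by 0.9 kcal/mol in toluene. SMD lowers the barrier by 1.7 kcal/mol in acetonitrile and lowers it by 1.2 kcal/mol in toluene. For each solvent the two continuum models, the conductor-like one and SMD, give barriers within 0.5 kcal/mol of each other. By charge is meant the IAO charge. The labelled atoms are N1, the ring nitrogen bearing the aryl group, C3, the ring methylene carbon, and C6, the ring carbon bearing the two cyano groups; at them C6-C3 breaks and N1-C3 rises to a double bond. At the transition state the labelled atoms bear 0.14 e less charge, signs aside, than at the reactant end of the path. Of every 100 steps computed alike whose labelled atoms bear over 0.10 e less charge, signs aside, at the transition state, acetonitrile in the conductor-like model lowers the barrier in 31, leaves it about the same in 35 and raises it in 34: this step is one of the 31 with the lower barrier; in SMD acetonitrile lowers this step's barrier. B3LYP-D3(BJ)/def2-SVP puts this step's gas-phase barrier too low: on the same geometries ωB97M-V/def2-TZVP gives 32.1 kcal/mol.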